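Start with what the drawing gives you. Here is the hydrogen member: `C[N+:2](=[CH2:9])[CH2-:3].c1cncc([C:7]#[CH:5])c1>>C[N:2]1[CH2:9][CH:5]=[C:7](c2cccnc2)[CH2:3]1`. On the left, N2 carries a methyl group and links two methylene ends, C9 and C3. The alkyne has a hydrogen on C5 and a pyridine ring on C7. Two bonds form, C9-C5 and C3-C7, and a five-membered ring closes. What is changed in the other member? One hydrogen on C9 gives way to a methyl group, as in `[CH2-]/[N+](C)=C\C`. That group sits directly on an atom that gains a bond.

What would you expect from the structures alone? The forecaster reasoned that the methyl group would push electron density into the ylide and help its orbitals reach the alkyne. The forecaster argued that the same group would stabilise the ylide itself, and that a stabilised ylide would have further to go from the separated molecules. The forecaster expected the methyl group to come close to the alkyne hydrogen and the pyridine ring during the approach. The forecaster concluded that these two effects should outweigh the orbital gain, and that the hydrogen member should have the lower barrier by a definite margin.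

Barriers are counted from the separated molecules; unless something else is named they are given in electronic energy, in the gas phase, at ωB97M-V/def2-TZVP//B3LYP-D3(BJ)/def2-SVP. The blind forecast that the hydrogen member would have the lower barrier holds: the barrier in electronic energy above the separated molecules at ωB97M-V/def2-TZVP//B3LYP-D3(BJ)/def2-SVP in the gas phase for the methyl member, 1.2 kcal/mol, is higher than that for the hydrogen member, -1.1 kcal/mol. On the size of the gap, the blind forecast of 1.5 kcal/mol for the gap by which the hydrogen member would lie below the other, both barriers taken in electronic energy above the separated molecules at ωB97M-V/def2-TZVP//B3LYP-D3(BJ)/def2-SVP in the gas phase, came out 0.8 kcal/mol too small, which counts as a hit.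

What does the methyl group do to the barrier, from one member to the other? The barrier in electronic energy above the separated molecules at ωB97M-V/def2-TZVP//B3LYP-D3(BJ)/def2-SVP in the gas phase of the methyl member lies 2.3 kcal/mol above that of the hydrogen member. And at the level used for the geometries? The barrier in electronic energy above the separated molecules at B3LYP-D3(BJ)/def2-SVP in the gas phase for the hydrogen member, -4.6 kcal/mol, is lower than that for the methyl member, -2.8 kcal/mol.

Now open up the two transition states, each with a ring of five reacting atoms. The group sits on C9. The next bond to ask about is C9-C5. C9-C5 at the transition state of the methyl member, 2.38 Å, is shorter than that bond at the transition state of the hydrogen member, 2.47 Å. Now set the two forming bonds side by side within each member: C3-C7 at the transition state of the hydrogen member, 2.67 Å, is longer than C9-C5, 2.47 Å, and C3-C7 at the transition state of the methyl member, 2.66 Å, is longer than C9-C5, 2.38 Å. What about the bond orders? The bond orders are of Wiberg's kind, in the IAO basis, at B3LYP-D3(BJ)/def2-SVP. The two members are about the same in the C3-C7 distance, the mean share of their change in bond order that the two forming bonds have made and the synchronicity, all at the transition state. As for the position on the path, the transition state is early in both members.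

Where does the step end? The reaction energy in electronic energy between the separate, relaxed molecules of the two sides at ωB97M-V/def2-TZVP//B3LYP-D3(BJ)/def2-SVP in the gas phase for the hydrogen member, -87.7 kcal/mol, is lower than that for the methyl member, -85.9 kcal/mol.

Does the C9-C5 distance at the transition state go along with the barrier?

In this pair the lower barrier in electronic energy above the separated molecules at ωB97M-V/def2-TZVP//B3LYP-D3(BJ)/def2-SVP in the gas phase goes with the longer C9-C5 distance at the transition state.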